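Groups at the reacting atoms, as drawn in `N[CH:9]=[O:4].C=C[CH:6]([CH:3]=C)[NH2:1]>>C=[CH:3][CH:9](N)[OH:4].[H]/[N:1]=[CH:6]/C=C`: C9 is a carbonyl carbon with an amino group and a hydrogen on it, and C6 is a saturated carbon with a hydrogen, the amino nitrogen N1 and two vinyl groups, C3 being the inner carbon of one of them. In this step, as in every member of its class, a carbon-carbon bond forms, a hydrogen-oxygen bond forms, a carbon-carbon bond breaks, a hydrogen-nitrogen bond breaks, a carbon-nitrogen single bond becomes a double bond and a carbon-oxygen double bond becomes a single bond; the members are steps that start from two molecules, all from a public data set and recomputed here. The sorting looks at the changing bonds and at which of them share an atom, at nothing beyond in the molecules; the members hold up to 10 non-hydrogen atoms.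

The left-hand molecule is formamide, with O4 as its carbonyl oxygen. Its partner is a five-carbon chain with a double bond at each end and the amino group on the middle carbon, C6. H1 is one of the two hydrogens on N1. Between the two molecules, C9-C3 forms and C6-C3 breaks. O4-H1 forms and H1-N1 breaks. C9-O4 drops to a single bond and C6-N1 rises to a double bond. At the saddle point the reacting atoms form a ring of six atoms, running C9, C3, C6, N1, H1, O4. One product is an amino alcohol: C9 now bears the vinyl group through C3 and a hydroxyl group on O4, beside its amino group and hydrogen. The other is an imine: N1 now bears a single hydrogen, and C6 bears one vinyl group and a hydrogen.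

The geometries come from B3LYP-D3(BJ)/def2-SVP; the barriers, electronic energies in the gas phase, count from the separated molecules. The barrier of this step: 62.2 kcal/mol at B3LYP-D3(BJ)/def2-SVP; 72.9 kcal/mol at ωB97M-V/def2-TZVP; the move, +10.7 kcal/mol. Its class, 98 steps computed alike, has a median of +10.1 kcal/mol for that change, with eight of ten from +8.2 kcal/mol to +12.1 kcal/mol: this step lies inside that span. Take the barrier at B3LYP-D3(BJ)/def2-SVP of a next step computed alike and add the median of its class; the barrier at ωB97M-V/def2-TZVP should lie within 2.0 kcal/mol of that: eight of ten or more of the counted steps lay inside. This step's own barriers, 62.2 kcal/mol at B3LYP-D3(BJ)/def2-SVP and 72.9 kcal/mol at ωB97M-V/def2-TZVP, differ by 10.7 kcal/mol; with the median added the sum reads 72.3 kcal/mol and misses by 0.6 kcal/mol: within the allowance. This step belongs to the 98 steps counted.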